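Drawn as `COC(OC)/[CH:8]=[CH:3]/[O:7][CH2:2][C:4]#[CH:9]>>COC(OC)[C@@H:8]([CH:9]=[C:4]=[CH2:2])[CH:3]=[O:7]`, the reactant carries a dimethoxymethyl group on C8, a carbon double-bonded to C3. C3 bears O7, and O7 is tied through the methylene carbon C2 to C4, whose triple bond runs to the terminal carbon C9. In the product, C8 carries the dimethoxymethyl group, the aldehyde group made of C3 and O7, and the allene end C9, which runs through C4 to the methylene end C2. As drawn, from left to right, this step is a propargyl Claisen-type [3,3]-sigmatropic rearrangement to an allene.

C8-C9 forms and O7-C2 breaks. In the same step C3-O7 rises to a double bond, C2-C4 rises to a double bond, C8-C3 drops to a single bond, and C4-C9 drops to a double bond. The reacting atoms form a ring of six atoms at the transition state.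

From the structures one would expect the bonding to run around this ring in one concerted event with no intermediate. The forecaster reasoned that C9 would have to bend out of linearity on the way up. The dimethoxymethyl group should not change the barrier much. The forecaster argued that trading an ether carbon-oxygen single bond and a carbon-carbon pi bond for a carbonyl pi bond and a carbon-carbon single bond should release energy. It reasoned that turning the alkyne into an allene would eat part of that gain.

Energies need a convention first: energies are given in electronic energy at ωB97M-V/def2-TZVP//B3LYP-D3(BJ)/def2-SVP in the gas phase, unless something else is named, and a barrier is counted from the reactant at its lowest located minimum. For this saddle point, the calculation gives a barrier of 30.7 kcal/mol in electronic energy above the reactant at its lowest located minimum at ωB97M-V/def2-TZVP//B3LYP-D3(BJ)/def2-SVP in the gas phase. On the height of the climb, the blind forecast of 30.0 kcal/mol for the barrier in electronic energy above the reactant at its lowest located minimum at ωB97M-V/def2-TZVP//B3LYP-D3(BJ)/def2-SVP in the gas phase was 0.7 kcal/mol too low, which counts as a hit.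

The ladder of energies starts with a barrier of 29.1 kcal/mol in electronic energy with zero-point energy above the reactant at its lowest located minimum at ωB97M-V/def2-TZVP//B3LYP-D3(BJ)/def2-SVP in the gas phase. Next comes a barrier of 28.7 kcal/mol in enthalpy above the reactant at its lowest located minimum at ωB97M-V/def2-TZVP//B3LYP-D3(BJ)/def2-SVP in the gas phase.

The free energy of activation is the free-energy gap between the saddle point and the reactant minimum, the quantity that enters the rate constant of the step.

The treatment of the low modes leads to a barrier of 29.7 kcal/mol in free energy (low modes after Grimme, 1 atm) above the reactant at its lowest located minimum at ωB97M-V/def2-TZVP//B3LYP-D3(BJ)/def2-SVP in the gas phase. Its counterpart at the other standard state is a barrier of 29.7 kcal/mol in free energy (low modes after Grimme, 1 M) above the reactant at its lowest located minimum at ωB97M-V/def2-TZVP//B3LYP-D3(BJ)/def2-SVP in the gas phase.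

The same geometries can also be carried to other levels: with the saddle point and the minima on both sides kept as optimised at B3LYP-D3(BJ)/def2-SVP, the barrier in electronic energy above the reactant at its lowest located minimum in the gas phase comes to 25.5 kcal/mol at B3LYP-D3(BJ)/def2-SVP, 25.5 kcal/mol at B3LYP-D3(BJ)/def2-TZVP, 29.9 kcal/mol at M06-2X/6-31G(d), 30.4 kcal/mol at ωB97X-D/6-311+G(d,p) and 30.7 kcal/mol at ωB97M-V/def2-TZVP.

Solvent models come in last. For the first solvent, going from the gas phase to the SMD (solvation model based on density) continuum model of acetonitrile at B3LYP-D3(BJ)/def2-SVP, in electronic energy, raises the barrier, counted from the reactant at its lowest located minimum, by 1.5 kcal/mol. For the second solvent, going from the gas phase to the SMD (solvation model based on density) continuum model of toluene at B3LYP-D3(BJ)/def2-SVP, in electronic energy, moves the barrier, counted from the reactant at its lowest located minimum, by 0.4 kcal/mol, which counts as about the same.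

The step ends with a reaction energy of -24.2 kcal/mol in electronic energy between the minima at the two ends of the path at ωB97M-V/def2-TZVP//B3LYP-D3(BJ)/def2-SVP in the gas phase. The blind forecast of -13.0 kcal/mol for the reaction energy in electronic energy between the separate, relaxed molecules of the two sides at ωB97M-V/def2-TZVP//B3LYP-D3(BJ)/def2-SVP in the gas phase was 10.1 kcal/mol too high.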